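In `CC(=O)[C:5](C)=[N+:3]=[N-:2].[CH:8]#[CH:6]>>CC(=O)[C@@:5]1(C)[N:3]=[N:2][CH:6]=[CH:8]1`, the bonds to be made are C5-C8 and N2-C6. As drawn, from left to right, this step is a 1,3-dipolar cycloaddition of a diazo compound to an alkyne. Nothing breaks outright in this step: C5-N3 drops to a single bond, and C8-C6 goes from a triple bond to a double bond.

The diazo compound `CC(=O)[C:5](C)=[N+:3]=[N-:2]` has three reacting atoms in a row: C5, N3 and N2. C5 is double-bonded to N3 and N3 is double-bonded to N2, with the formal plus charge on N3 and the formal minus charge on N2. C5 carries no hydrogen: it bears a methyl group and an acetyl group, whose carbonyl carbon is joined straight to C5. Acetylene, `[CH:8]#[CH:6]`, has just two carbons, C6 and C8, joined by a triple bond. Each end carries one hydrogen and nothing else, so the labels alone tell C6 from C8.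

The carbon end of the diazo unit, C5, joins C8, and the nitrogen end, N2, joins C6. N3 is the atom between them in the chain and takes on no new partner. At the saddle point the reacting atoms C5, N3, N2, C6 and C8 form a ring of five atoms.

The product `CC(=O)[C@:5]1(C)[CH:8]=[CH:6][N:2]=[N:3]1` has a new five-membered ring and no formal charges. C5 now bears four different groups, the methyl group, the acetyl group, N3 and C8, and it is drawn as one mirror form. C6 and C8 each keep their hydrogen.

On geometries from B3LYP-D3(BJ)/def2-SVP throughout: electronic energies in the gas phase, with barriers from the separated molecules. -1.6 kcal/mol: by so much this step's barrier moves from M06-2X/def2-TZVP, 17.6 kcal/mol, to ωB97M-V/def2-TZVP, 16.0 kcal/mol. Its class, 226 steps computed alike, has a median of -1.9 kcal/mol for that change, with eight of ten from -2.4 kcal/mol to -1.4 kcal/mol: this step lies inside that span. A next step of this class computed alike: its barrier at M06-2X/def2-TZVP plus the class's median, give or take 0.5 kcal/mol, is what to expect at ωB97M-V/def2-TZVP: it held in eight of ten or more of these steps. This step's own sum, 15.7 kcal/mol, misses its barrier at ωB97M-V/def2-TZVP by 0.3 kcal/mol: within the allowance.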